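A student asks: what does the step `CCC[S:6][O:2][CH2:5][C:3]#[C:1]C>>CCC[S@@:6]([C:1](C)=[C:3]=[CH2:5])=[O:2]` do to its bonds, and how high is the climb?

Start with what the drawing shows. On the left, S6 carries a propyl group and is bonded to O2. O2 is bonded to the methylene carbon C5, and C5 is bonded to the alkyne carbon C3. The other alkyne carbon, C1, carries a methyl group. On the right, S6 has the same propyl group and the same oxygen, and it is now bonded to C1, which has kept its methyl group. C1, C3 and C5 make up the allene, with the methylene end at C5.

The step drawn here, read from left to right, is a [2,3]-sigmatropic rearrangement of a propargylic sulfenate to an allenyl sulfoxide.

Reading the two sides against each other, C1-S6 forms and C5-O2 breaks. In the drawing, C3-C5 rises to a double bond, O2-S6 rises to a double bond, and C1-C3 drops to a double bond. At the transition state the reacting atoms form a ring of five atoms.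

From the structures alone, the forecaster reasoned that the sulfur would attack C1 in one concerted motion with no intermediate. It thought that a nucleophilic sulfur and a good alkyne acceptor should make the step easy. It argued that the strong sulfur-oxygen bond of the sulfoxide should make the step strongly downhill. The forecaster concluded that such a step should have an early transition state. It expected C5-O2 to change before C1-S6, because oxygen already had sulfur to take up the developing charge.

Now for the path itself. Note that energies are given in electronic energy at B3LYP-D3(BJ)/def2-SVP in the gas phase, unless something else is named, and a barrier is counted from the minimum at the reactant end of the path. Note also that the charges are IAO charges and the bond orders are of Wiberg's kind, in the IAO basis.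

Take C1-S6 and C5-O2 on the climb: 24% into the stretch of the path in which the bonds change, the electronic energy at B3LYP-D3(BJ)/def2-SVP in the gas phase stands at 16.2 kcal/mol above the minimum at the reactant end of the path; C1-S6 is 2.54 Å long (bond order 0.17), C5-O2 is 1.57 Å long (0.79).

Where does the transition state lie? The transition state comes at 44% of the stretch of the path in which the bonds change. The blind forecast that the transition state would be early does not hold: judged by how far the bond changes have come at the transition state, 50% on average (under 40% early, over 60% late), the transition state is central; the per cent of the stretch says where it lies on the way, which is another measure.

How high is the climb? The calculation gives a barrier in electronic energy above the minimum at the reactant end of the path at ωB97M-V/def2-TZVP//B3LYP-D3(BJ)/def2-SVP in the gas phase that comes to 23.4 kcal/mol. Beside it stands a barrier in electronic energy above the minimum at the reactant end of the path at B3LYP-D3(BJ)/def2-SVP in the gas phase that comes to 22.0 kcal/mol. The blind forecast of 16.0 kcal/mol for the barrier in electronic energy above the minimum at the reactant end of the path at B3LYP-D3(BJ)/def2-SVP in the gas phase came out 6.0 kcal/mol too low.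

Do the two bonds change together or one after the other? C5-O2 reaches half of its change at 42% of the stretch of the path in which the bonds change, and C1-S6 reaches half of its change at 46% of that stretch. On the sequence of these two bonds, the blind forecast that C5-O2 would change before C1-S6 along the path stays open: the calculation does not settle it. As for the form of the path, the forecast that the path would run in one stage holds: the path runs in one stage.

Beyond the saddle point, stay with C1-S6 and C5-O2: 97% into the stretch of the path in which the bonds change, the electronic energy at B3LYP-D3(BJ)/def2-SVP in the gas phase stands at 10.4 kcal/mol above the minimum at the reactant end of the path; C1-S6 is 1.90 Å long (bond order 0.73), C5-O2 is 2.79 Å long (0.04).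

At 97% of that stretch the path is not yet at its end: the energy there lies 4.1 kcal/mol above the minimum at the product end of the path. The step has a reaction energy in electronic energy between the minima at the two ends of the path at B3LYP-D3(BJ)/def2-SVP in the gas phase that comes to 6.3 kcal/mol. Oxidised sulfur needs a larger basis than def2-SVP. B3LYP-D3(BJ)/def2-SVP puts this step's reaction energy too high: on the same geometries ωB97M-V/def2-TZVP gives -2.4 kcal/mol. Whether the step is uphill or downhill therefore depends on the level. By experiment this kind of rearrangement runs downhill, even where a calculation makes it uphill: in solution, propargylic sulfenates as a rule turn wholly into the allenyl sulfoxides.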